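`CCC[C:4]#[N+:6][S-:7].CS[C:8](C)=[CH2:2]`

The bonds C4-C8 and S7-C2 have to be made, and C4-N6 and C8-C2 have to drop in order, in `CCC[C:4]#[N+:6][S-:7].CS[C:8](C)=[CH2:2]>>CCC[C:4]1=[N:6][S:7][CH2:2][C@@:8]1(C)SC`: what does this step do to each molecule, and what barrier does it have? As drawn, from left to right, this step is a 1,3-dipolar cycloaddition of a nitrile sulfide to an alkene. The nitrile sulfide is `CCC[C:4]#[N+:6][S-:7]`. Its reacting atoms form the chain C4, N6, S7. C4 carries a propyl chain and is joined to N6 by a triple bond; N6 bears a formal positive charge, and S7, bonded to N6 alone, bears a formal negative charge. The alkene is `CS[C:8](C)=[CH2:2]`. Its double bond joins C8 and C2. C2 is a methylene end with two hydrogens and no other substituent. C8 carries a methyl group and a sulfur atom that bears a methyl group of its own; this second sulfur has no label, and none of its bonds changes. The two ends of the chain are paired with the two carbons of the double bond in one particular way: C4 with C8, the carbon that has the two substituents, and S7 with the methylene end C2. C4-C8 forms between two carbons, and S7-C2 forms between sulfur and carbon. C4-N6 drops to a double bond. C8-C2 drops to a single bond. The nitrogen-sulfur bond stays in place as drawn. The product is `CCC[C:4]1=[N:6][S:7][CH2:2][C@@:8]1(C)SC`, and every atom of both molecules remains in it. New in it is a five-membered ring of C4, N6, S7, C2 and C8, with nitrogen and sulfur as neighbours and no formal charges. C4 now bears the propyl chain and a double bond to N6, and C8 is a saturated carbon, drawn with one definite configuration, that holds its methyl group and its sulfur substituent. Both barriers count from the separated molecules, at B3LYP-D3(BJ)/def2-SVP, with geometries and harmonic frequencies of that level, as ideal gases at 298.15 K and 1 atm each; in this class two molecules meet at the saddle point. The Gibbs free energy of activation is the electronic barrier plus the changes in zero-point energy and thermal enthalpy, plus the entropy term, which is minus the temperature times the change in entropy. 5.3 kcal/mol in electronic energy, 19.1 kcal/mol in free energy: a correction of +13.8 kcal/mol. The entropy term alone comes to +13.4 kcal/mol: at the saddle point two molecules move as one unit, and free motion has turned into vibration. Over 491 counted reactions of the class: a median of +13.3 kcal/mol, +12.2 kcal/mol to +14.8 kcal/mol for four in five; here it lies inside that range. A margin of 1.5 kcal/mol around the electronic barrier plus 13.3 kcal/mol took in at least four in five of these reactions: keep it for a further reaction. Here: 5.3 kcal/mol plus 13.3 kcal/mol makes 18.6 kcal/mol, against 19.1 kcal/mol computed: 0.5 kcal/mol apart, inside the margin.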